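Two alkenes meet the same peroxy acid here, and the reaction as drawn for the trifluoromethyl member is `FC(F)(F)[CH:5]=[CH2:1].C1CCC([C:4](=[O:6])[O:8][OH:2])C1>>FC(F)(F)[C@H:5]1[CH2:1][O:2]1.C1CCC([C:4]([OH:6])=[O:8])C1`. The acid is `[O:6]=[C:4]([O:8][OH:2])C1CCCC1`, and the alkene is `[CH2:1]=[CH:5]C(F)(F)F` in the trifluoromethyl member and `[CH2:1]=[CH:5]C` in the methyl member. The one group that differs stands on C5, a carbon of the double bond, and C5 is a reacting atom in its own right. The other carbon of that double bond, C1, is a methylene end that carries no such group. O2, the outer oxygen of the peroxy group, carries H2 in the acid. C1-O2 forms and C5-O2 forms, closing a three-membered ring of C1, C5 and O2. O2-O8 breaks, O2-H2 breaks, and H2-O6 forms at the carbonyl oxygen of the acid.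

The forecaster reasoned that the alkene would donate its pi electrons into the weak oxygen-oxygen bond. It reasoned that the rate would depend chiefly on how rich in electrons the double bond was. The forecaster expected the methyl group to be a mild donor that would raise the pi orbital. It expected the trifluoromethyl group to pull density out of the double bond and make the alkene a poorer nucleophile. The forecaster concluded that the methyl member would have the lower barrier, and it guessed a figure for the gap between the two.

Energies are given in electronic energy at ωB97M-V/def2-TZVP//B3LYP-D3(BJ)/def2-SVP in the gas phase and a barrier is counted from the separated molecules, unless something else is named. Now the order of the two barriers. The blind forecast that the methyl member would have the lower barrier holds: the barrier in electronic energy above the separated molecules at ωB97M-V/def2-TZVP//B3LYP-D3(BJ)/def2-SVP in the gas phase for the methyl member, 24.4 kcal/mol, is lower than that for the trifluoromethyl member, 31.2 kcal/mol. In the calculation, the barrier in electronic energy above the separated molecules at ωB97M-V/def2-TZVP//B3LYP-D3(BJ)/def2-SVP in the gas phase of the trifluoromethyl member lies 6.8 kcal/mol above that of the methyl member. On its size, the blind forecast of 7.0 kcal/mol for the gap by which the methyl member would lie below the other, both barriers taken in electronic energy above the separated molecules at ωB97M-V/def2-TZVP//B3LYP-D3(BJ)/def2-SVP in the gas phase, came out 0.2 kcal/mol too large, which counts as a hit.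

The two transition states come next, bond by bond. The charges are IAO charges and the bond orders are of Wiberg's kind, in the IAO basis, at B3LYP-D3(BJ)/def2-SVP. The transition state is early in both members. The group stands on C5, and the inquiry opens at C5-O2. C1-O2 and C5-O2 are about equally far along at the transition state of the methyl member. Taken against O2-H2, C5-O2 is further along than O2-H2 at the transition state of the methyl member, and at the transition state of the trifluoromethyl member, C5-O2 is further along than O2-H2. Turning to C1-O2 in the trifluoromethyl member, at the transition state of the trifluoromethyl member, C1-O2 is further along than H2-O6. For the bond that the acid gives up, O2-O8 and C1-O2 are about equally far along at the transition state of the trifluoromethyl member, and O2-O8 is further along than H2-O6 at the transition state of the methyl member. Around H2, H2-O6 and O2-H2 are about equally far along at the transition state of the trifluoromethyl member.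

The pair can now be set side by side. The two members are about the same in the mean share of their change in bond order that the several forming and breaking bonds have made, the charge on O2, the charge on H2, the charge on O8 and the synchronicity, all at the transition state. The step ends in `O=C(O)C1CCCC1` beside the three-membered ring `FC(F)(F)[C@H]1CO1` or `C[C@@H]1CO1`. For these two ends, the reaction energy in electronic energy between the separate, relaxed molecules of the two sides at ωB97M-V/def2-TZVP//B3LYP-D3(BJ)/def2-SVP in the gas phase for the trifluoromethyl member, -47.5 kcal/mol, is higher than that for the methyl member, -49.3 kcal/mol.

Charges on the two carbons of the double bond come next. At the carbon that carries the group, the charge on C5 at the transition state of the trifluoromethyl member, -0.12 e, is more negative than that at the transition state of the methyl member, 0.00 e. At the methylene end, the charge on C1 at the transition state of the trifluoromethyl member, -0.14 e, is more positive than that at the transition state of the methyl member, -0.20 e. Does the charge on C1 go along with the barrier here?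

In this pair the lower barrier in electronic energy above the separated molecules at ωB97M-V/def2-TZVP//B3LYP-D3(BJ)/def2-SVP in the gas phase goes with the more negative charge on C1 at the transition state.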